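Study notes on one cycloaddition. The forecaster could see the structures and the bonds that change, and it could see no number of the calculation.

The step as drawn: `C[C:2](C)=[S+:8][O-:9].FC(F)(F)[C:1]#[C:7]C(F)(F)F>>C[C:2]1(C)[S:8][O:9][C:7](C(F)(F)F)=[C:1]1C(F)(F)F`. The step drawn here, read from left to right, is a 1,3-dipolar cycloaddition of a sulfine (a thiocarbonyl oxide) to an alkyne. Partner A is `C[C:2](C)=[S+:8][O-:9]`, which bears C2, S8 and O9, and partner B is `FC(F)(F)[C:1]#[C:7]C(F)(F)F`, which bears C1 and C7.

Reading the structures: C2 carries two methyl groups and is double-bonded to S8, and S8 carries O9, with a formal plus charge on S8 and a formal minus charge on O9. C1 and C7 are joined by a triple bond, and each of them carries a trifluoromethyl group. Two bonds form, C2-C1 and O9-C7. C2-S8 drops to a single bond, C1-C7 is drawn as a double bond in the product, and the product ring has five atoms: C2, S8, O9, C7 and C1.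

The forecaster reasoned, probably mistakenly, that the two methyl groups on C2 would make that carbon the nucleophilic end of partner A; in a sulfine that end is usually the oxygen. It reasoned that the two trifluoromethyl groups would drain partner B and make C1 and C7 electrophilic. The forecaster expected the filled orbital of partner A and the empty orbital of partner B to be the main interaction, with C2 reaching C1 as the first contact. From its premise about C2, the forecaster inferred that the oxygen end would be less nucleophilic. It expected C2-C1 to be well developed at the transition state and O9-C7 to be still long. The forecaster judged partner A a reactive dipole and partner B strongly activated, so it expected a barrier below that of an unactivated alkyne. It expected some cost all the same, since the alkyne would have to bend and C2 would have to pyramidalize. The forecaster concluded that a developed C2-C1 bond and a long O9-C7 contact would balance out to a central transition state.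

Now the height of the climb. Barriers are counted from the separated molecules; unless something else is named they are given in electronic energy with zero-point energy, in the gas phase, at ωB97M-V/def2-TZVP//B3LYP-D3(BJ)/def2-SVP. Keeping the structures of the saddle point and of the minima on both sides as B3LYP-D3(BJ)/def2-SVP gave them, the barrier in electronic energy with zero-point energy above the separated molecules in the gas phase is 5.6 kcal/mol at B3LYP-D3(BJ)/def2-SVP, 8.9 kcal/mol at M06-2X/6-311+G(d,p), 8.0 kcal/mol at M06-2X/6-31G(d), 10.0 kcal/mol at ωB97X-D/def2-SVP and 15.7 kcal/mol at ωB97M-V/def2-TZVP. The blind forecast of 14.0 kcal/mol for the barrier in electronic energy with zero-point energy above the separated molecules at ωB97M-V/def2-TZVP//B3LYP-D3(BJ)/def2-SVP in the gas phase lies 1.7 kcal/mol under the calculated value and counts as a hit. For the step as a whole, the calculation has a -50.5 kcal/mol reaction energy in electronic energy with zero-point energy between the separate, relaxed molecules of the two sides at ωB97M-V/def2-TZVP//B3LYP-D3(BJ)/def2-SVP in the gas phase.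

Next the saddle point itself, which carries a single imaginary frequency of 351i cm-1, and the path has a single stage. At the carbon end, the optimised structure has a C2-C1 distance of 2.44 Å at the transition state. The forecast of 2.15 Å for C2-C1 is 0.29 Å shorter than the calculated value. At the oxygen end, the same structure has an O9-C7 distance of 1.96 Å. The forecast of 2.50 Å for O9-C7 is 0.54 Å longer than the calculated value. For scale, the path reaches a C2-C1 distance of 1.53 Å at the product end of the path and an O9-C7 distance of 1.34 Å.

Bond orders are Wiberg bond orders in the IAO basis and charges are IAO charges, at B3LYP-D3(BJ)/def2-SVP. Across the two molecules, partner A has given up 0.16 e of charge at the transition state, and partner B has taken up 0.16 e of charge at the transition state. On the frontier orbitals of the separated molecules, the gap from the HOMO of partner B to the LUMO of partner A at B3LYP-D3(BJ)/def2-SVP, 7.8 eV, is larger than the gap from the HOMO of partner A to the LUMO of partner B at B3LYP-D3(BJ)/def2-SVP, 5.1 eV.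

The two new contacts show a bond order of 0.24 for C2-C1 at the transition state and a bond order of 0.38 for O9-C7. The bonds already present show a bond order of 1.37 for C2-S8, a bond order of 2.39 for C1-C7 and a bond order of 1.11 for S8-O9. C2-C1 has covered 25% of the way to its product bond order, and O9-C7 has covered 33% of the way to its product bond order. On average the two forming bonds stand at 29% of their change in bond order.

On the position of the saddle point along the path: the blind forecast that the transition state would be central does not hold: this is an early transition state.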